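`CNC(=O)[C@H:9]([CH:6]=[CH2:4])[O:5][C:1](OC)=[CH2:2]`

What can be read off the drawings? Both reactants have a methoxy group and a methylene end C2 on C1, O5 joining C1 to C9, and a vinyl unit of C6 and C4 on C9. The group on C9 is methylcarbamoyl in `[CH2:4]=[CH:6][C@H:9]([O:5][C:1](=[CH2:2])OC)C(=O)NC` and cyclopropyl in `[CH2:4]=[CH:6][C@@H:9]([O:5][C:1](=[CH2:2])OC)C1CC1`. In both, C2-C4 forms and O5-C9 breaks, and the reacting atoms form a ring of six atoms, in a boat shape, at the transition state. The change therefore sits directly on an atom of the breaking bond. What has to be known is what that group does to the barrier.

The forecaster reasoned that the breaking bond would become polarized, with C9 giving up electron density to the oxygen side. It reasoned that a cyclopropyl group on C9 would donate toward that carbon and pull the barrier down. A methylcarbamoyl group should disfavour positive character on the same carbon. The forecaster argued that its N-H bond could reach back to O5 or to the methoxy oxygen in the reactant. Such a contact would give a lowest minimum and push up a barrier counted from it. The forecaster concluded that the cyclopropyl member would have the clearly lower barrier, with a definite gap between the two.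

The level is ωB97M-V/def2-TZVP//B3LYP-D3(BJ)/def2-SVP in the gas phase and the energies are given in electronic energy, unless something else is named; a barrier is counted from the reactant at its lowest located minimum. On the ranking of the two members, the blind forecast that the cyclopropyl member would have the lower barrier holds: the barrier in electronic energy above the reactant at its lowest located minimum at ωB97M-V/def2-TZVP//B3LYP-D3(BJ)/def2-SVP in the gas phase for the methylcarbamoyl member, 26.9 kcal/mol, is higher than that for the cyclopropyl member, 24.9 kcal/mol. The blind forecast of 3.0 kcal/mol for the gap by which the cyclopropyl member would lie below the other, both barriers taken in electronic energy above the reactant at its lowest located minimum at ωB97M-V/def2-TZVP//B3LYP-D3(BJ)/def2-SVP in the gas phase, came out 1.0 kcal/mol too large, which counts as a hit. Stated from one member to the other, the barrier in electronic energy above the reactant at its lowest located minimum at ωB97M-V/def2-TZVP//B3LYP-D3(BJ)/def2-SVP in the gas phase of the methylcarbamoyl member lies 2.0 kcal/mol above that of the cyclopropyl member.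

What has to be known next is how far each bond has come at the transition state. By bond order is meant the Wiberg bond order in the IAO basis, at B3LYP-D3(BJ)/def2-SVP. The group stands on C9. The bond to ask about next is O5-C9. The optimised structures have C2-C4 at 2.68 Å and O5-C9 at 1.90 Å at the transition state of the cyclopropyl member and C2-C4 at 2.72 Å and O5-C9 at 1.88 Å at the transition state of the methylcarbamoyl member. The two members are about the same in the O5-C9 distance, the share of its change in bond order that C2-C4 has made and the share of its change in bond order that O5-C9 has made, all at the transition state. What of C2-C4, the forming bond? C2-C4 at the transition state of the cyclopropyl member, 2.68 Å, is shorter than that bond at the transition state of the methylcarbamoyl member, 2.72 Å. And inside each member, which bond has come further? O5-C9 is further along than C2-C4 at the transition state of the cyclopropyl member, and at the transition state of the methylcarbamoyl member, O5-C9 is further along than C2-C4. Where on the path does the saddle point lie? The transition state is early in both members.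

How does the step end? Both products hold an ester carbonyl at C1 and a double bond between C6 and C9. The reaction energy in electronic energy between the separate, relaxed molecules of the two sides at ωB97M-V/def2-TZVP//B3LYP-D3(BJ)/def2-SVP in the gas phase for the cyclopropyl member, -36.8 kcal/mol, and that for the methylcarbamoyl member, -37.0 kcal/mol, are about the same. One question remains: how do the two barriers look at the level used for the geometries? The barrier in electronic energy above the reactant at its lowest located minimum at B3LYP-D3(BJ)/def2-SVP in the gas phase for the cyclopropyl member, 19.6 kcal/mol, and that for the methylcarbamoyl member, 20.1 kcal/mol, are about the same.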